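As drawn in `COc1ccc([C:4]#[N+:1][CH2-:9])cc1.O=C[CH:2]=[CH2:3]>>COc1ccc([C:4]2=[N:1][CH2:9][C@H:2](C=O)[CH2:3]2)cc1`, a benzene ring sits on C4 and carries a methoxy group at the position para to C4, a formyl group sits on C2, and C3 is an unsubstituted methylene end. The step drawn here, read from left to right, is a 1,3-dipolar cycloaddition of a nitrile ylide to an alkene. The nitrile ylide contributes a chain of three atoms: C4, triple-bonded to N1, and C9, singly bonded to N1. C4 holds no hydrogen, N1 bears the formal positive charge, and C9, a methylene carbon with two hydrogens, bears the formal negative charge. The alkene contributes two atoms joined by a double bond: C2, which holds one hydrogen and the formyl group, and C3, which holds two hydrogens. The carbon and oxygen of the formyl group stand outside the bonds that change. Two bonds form, each between an end of the chain and an end of the alkene: C4-C3 joins the aryl-bearing carbon of the ylide to the methylene end of the alkene, and C9-C2 joins the methylene carbon of the ylide to the carbon that bears the formyl group. C3-C2 drops to a single bond. The carbon-nitrogen triple bond of the ylide appears in the product as a double bond, and the product is neutral as drawn, with neither formal charge left. New in the product is a five-membered ring of one nitrogen and four carbons, in which C4 bears the aryl group and the double bond to N1, and C2 is a stereocentre bearing the formyl group and one hydrogen. Both barriers are electronic energies in the gas phase, counted from the complex of the two partners, on geometries from B3LYP-D3(BJ)/def2-SVP. From the separated molecules this step's barrier at M06-2X/def2-TZVP reads -1.6 kcal/mol: the minus sign means that the saddle point lies below them; they first bind to a complex 4.5 kcal/mol below them, and from that complex the barriers here are counted. 2.9 kcal/mol at M06-2X/def2-TZVP, 2.9 kcal/mol at ωB97M-V/def2-TZVP: this step's barrier moves by 0.0 kcal/mol between the two. That move has a median of 0.0 kcal/mol in its class (193 steps computed alike) and runs from -0.3 kcal/mol to +0.5 kcal/mol in eight of ten: this step lies inside that span. A small median move, 0.0 kcal/mol: what counts on a next step of this class computed alike is the allowance, 0.5 kcal/mol around the barrier at M06-2X/def2-TZVP with the median added: it held in eight of ten or more of these steps. For this step too the sum came within the allowance: 2.9 kcal/mol, 0.0 kcal/mol from its barrier at ωB97M-V/def2-TZVP; with nothing added the two barriers lie 0.0 kcal/mol apart; this step is one of the 193 steps counted.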